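Question: for the step `C[N:3]=[N+:9]=[N-:1].C1C[CH:5]=[C:2](C2OCCO2)C1>>C[N:3]1[N:9]=[N:1][C@:2]2(C3OCCO3)CCC[C@H:5]12`, how high is the barrier, and how far does that number differ from one level of theory to the next?

Answer: two bonds have to be made, N3-C5 and N1-C2. No bond is drawn as breaking: C5-C2 drops to a single bond, and N3-N9 drops to a single bond. N3 is the azide nitrogen that carries the methyl group, N1 is the terminal nitrogen, and N9 stands between them. C2 carries the five-membered ring with two oxygen atoms, C5 carries a hydrogen, and both belong to the carbocycle of five atoms. As drawn, from left to right, this step is a 1,3-dipolar cycloaddition of an azide to an alkene. At the saddle point the reacting atoms N3, N9, N1, C2 and C5 form a ring of five atoms.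

The saddle point and the minima on both sides were optimised at B3LYP-D3(BJ)/def2-SVP, and every other level is a single point on those geometries. Two questions are open. What does going to each other level do to the barrier? And what barrier stands at each level? The level is B3LYP-D3(BJ)/def2-SVP in the gas phase, the energies are given in electronic energy and a barrier is counted from the separated molecules, unless something else is named.

The shifts come first, beginning with the two levels that carry names of their own. In the calculation, in electronic energy in the gas phase, the change from B3LYP-D3(BJ)/def2-SVP to B3LYP/6-31G(d)//B3LYP-D3(BJ)/def2-SVP raises the barrier, counted from the separated molecules, by 7.7 kcal/mol. Next, in electronic energy in the gas phase, the change from B3LYP-D3(BJ)/def2-SVP to M06-2X/6-311+G(d,p)//B3LYP-D3(BJ)/def2-SVP raises the barrier, counted from the separated molecules, by 4.6 kcal/mol.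

Three levels remain, and they share one name and differ in basis set. Here, in electronic energy in the gas phase, the change from B3LYP-D3(BJ)/def2-SVP to ωB97X-D/def2-SVP//B3LYP-D3(BJ)/def2-SVP raises the barrier, counted from the separated molecules, by 4.3 kcal/mol. Then, in electronic energy in the gas phase, the change from B3LYP-D3(BJ)/def2-SVP to ωB97X-D/6-311+G(d,p)//B3LYP-D3(BJ)/def2-SVP raises the barrier, counted from the separated molecules, by 5.4 kcal/mol. The series closes as follows: in electronic energy in the gas phase, the change from B3LYP-D3(BJ)/def2-SVP to ωB97X-D/def2-TZVP//B3LYP-D3(BJ)/def2-SVP raises the barrier, counted from the separated molecules, by 8.8 kcal/mol.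

Now the barriers themselves, in the same order. The starting figure is a barrier that comes to 11.2 kcal/mol in electronic energy above the separated molecules at B3LYP-D3(BJ)/def2-SVP in the gas phase. The two separately named levels give a barrier that comes to 18.9 kcal/mol in electronic energy above the separated molecules at B3LYP/6-31G(d)//B3LYP-D3(BJ)/def2-SVP in the gas phase and a barrier that comes to 15.8 kcal/mol in electronic energy above the separated molecules at M06-2X/6-311+G(d,p)//B3LYP-D3(BJ)/def2-SVP in the gas phase. The series of three has a barrier that comes to 15.5 kcal/mol in electronic energy above the separated molecules at ωB97X-D/def2-SVP//B3LYP-D3(BJ)/def2-SVP in the gas phase, a barrier that comes to 16.6 kcal/mol in electronic energy above the separated molecules at ωB97X-D/6-311+G(d,p)//B3LYP-D3(BJ)/def2-SVP in the gas phase and a barrier that comes to 20.0 kcal/mol in electronic energy above the separated molecules at ωB97X-D/def2-TZVP//B3LYP-D3(BJ)/def2-SVP in the gas phase.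

What separates the two ends of the step, the azide and the alkene on one side and the product on the other? The calculation starts from a -35.3 kcal/mol reaction energy in electronic energy between the separate, relaxed molecules of the two sides at B3LYP-D3(BJ)/def2-SVP in the gas phase. The two separately named levels have a -26.6 kcal/mol reaction energy in electronic energy between the separate, relaxed molecules of the two sides at B3LYP/6-31G(d)//B3LYP-D3(BJ)/def2-SVP in the gas phase and a -38.8 kcal/mol reaction energy in electronic energy between the separate, relaxed molecules of the two sides at M06-2X/6-311+G(d,p)//B3LYP-D3(BJ)/def2-SVP in the gas phase. The series of three ends the account with a -42.1 kcal/mol reaction energy in electronic energy between the separate, relaxed molecules of the two sides at ωB97X-D/def2-SVP//B3LYP-D3(BJ)/def2-SVP in the gas phase, a -38.3 kcal/mol reaction energy in electronic energy between the separate, relaxed molecules of the two sides at ωB97X-D/6-311+G(d,p)//B3LYP-D3(BJ)/def2-SVP in the gas phase and a -34.0 kcal/mol reaction energy in electronic energy between the separate, relaxed molecules of the two sides at ωB97X-D/def2-TZVP//B3LYP-D3(BJ)/def2-SVP in the gas phase.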